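Which groups sit on the atoms that react in `CC(C)[CH2:6][C:1](=[O:4])[N-:7][N+:5](C)(C)C`? C1 is a carbonyl carbon, double-bonded to O4, with C6 and N7 as its other two neighbours. C6 is a methylene carbon that carries an isopropyl group. N7 bears a formal negative charge and has N5 as its second neighbour. N5 bears a formal positive charge and three methyl groups.

What does the drawing do with these atoms? The reaction as drawn is `CC(C)[CH2:6][C:1](=[O:4])[N-:7][N+:5](C)(C)C>>CC(C)[CH2:6][N:7]=[C:1]=[O:4].C[N:5](C)C`.

The step drawn here, read from left to right, is a Curtius-type rearrangement of an N-acyl aminimide, the carbon group passing from the acyl carbon to nitrogen as the tertiary amine leaves.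

What stands on the product side? There are two molecules, both neutral and free of formal charges. The first, `CC(C)[CH2:6][N:7]=[C:1]=[O:4]`, is isobutyl isocyanate: C6, with its isopropyl group, is bonded to N7, and C1 stands between N7 and O4, doubly bonded to each. The second, `C[N:5](C)C`, is trimethylamine, with N5 bonded to its three methyl groups.

Which bonds differ between the two sides? C6-N7 is the new bond. C6-C1 breaks, and N7-N5 breaks. C1-N7 rises to a double bond.

Electronic energies in the gas phase are used throughout; by reaction energy is meant the difference between the separate, relaxed molecules of the two sides; the geometries come from B3LYP-D3(BJ)/def2-SVP and stay the same at both levels.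

The reaction energy of this step is -16.3 kcal/mol at M06-2X/def2-TZVP, -14.9 kcal/mol at ωB97M-V/def2-TZVP: a shift of +1.4 kcal/mol.

Within the class, over 33 counted steps, the median shift is +1.1 kcal/mol, with eight of ten between +0.7 kcal/mol and +1.3 kcal/mol; this step, one of those counted, lies over that span.

Given a further step of the class, add 1.1 kcal/mol to the value at M06-2X/def2-TZVP, and the result estimates that step's reaction energy at ωB97M-V/def2-TZVP, allowing 0.4 kcal/mol, that span's farthest reach from its median; it is the shift's spread that the margin measures: how near either level comes to the true value is another matter.

On this step: -16.3 kcal/mol plus 1.1 kcal/mol gives -15.2 kcal/mol; the value computed at ωB97M-V/def2-TZVP is -14.9 kcal/mol, 0.3 kcal/mol away, inside the margin; if the 1.1 kcal/mol is left out, the gap comes to 1.4 kcal/mol; a step beyond the span's end nearer the median can still lie inside the margin, which is the span's longer side.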